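`C/[N:2]=[CH:3]/[O:4][c:1]1ccc(-c2ccccc2Cl)cn1`

Notes to self on what "the barrier" means for this one. Start with what sits where. C1 is a pyridine ring carbon directly next to the ring nitrogen, and it carries O4. O4 is bonded to C3, a carbon with one hydrogen and a double bond to N2. N2 bears a methyl group. An ortho-chlorophenyl group sits on the pyridine ring, para to C1.

The step as drawn: `C/[N:2]=[CH:3]/[O:4][c:1]1ccc(-c2ccccc2Cl)cn1>>C[N:2]([CH:3]=[O:4])[c:1]1ccc(-c2ccccc2Cl)cn1`.

The step drawn here, read from left to right, is a Chapman rearrangement.

C1-N2 forms and C1-O4 breaks, while O4-C3 rises to a double bond and C3-N2 drops to a single bond. So the pyridine ring moves from O4 to N2.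

What could one say from the structures alone? The forecaster reasoned that the ring nitrogen beside C1 would take up negative charge as N2 attacks. It argued that this would make the ring a readier target than a plain phenyl ring. It assumed the chlorophenyl group to be too remote to matter much. The forecaster judged N2 to be only moderately nucleophilic. It also thought that the tight cyclic geometry would count against the attack. The forecaster reasoned that the product would lie below the reactant because the lone pair on N2 would delocalize into the new carbonyl group.

Now, how high is the climb? Energies are given in electronic energy at ωB97M-V/def2-TZVP//B3LYP-D3(BJ)/def2-SVP in the gas phase and a barrier is counted from the reactant at its lowest located minimum, unless something else is named.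

The step faces a barrier that comes to 39.1 kcal/mol in electronic energy above the reactant at its lowest located minimum at ωB97M-V/def2-TZVP//B3LYP-D3(BJ)/def2-SVP in the gas phase.

The blind forecast of 31.0 kcal/mol for the barrier in electronic energy above the reactant at its lowest located minimum at ωB97M-V/def2-TZVP//B3LYP-D3(BJ)/def2-SVP in the gas phase came out 8.1 kcal/mol too low.

Next, the starting point of the count. The path has a starting point of its own, and from it the calculation finds a barrier that comes to 39.6 kcal/mol in electronic energy above the minimum at the reactant end of the path at ωB97M-V/def2-TZVP//B3LYP-D3(BJ)/def2-SVP in the gas phase.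

Then the level of theory. Keeping the structures of the saddle point and of the minima on both sides as B3LYP-D3(BJ)/def2-SVP gave them, the barrier in electronic energy above the reactant at its lowest located minimum in the gas phase is 39.4 kcal/mol at B3LYP-D3(BJ)/def2-SVP, 38.0 kcal/mol at PBE0-D3(BJ)/def2-SVP, 39.2 kcal/mol at ωB97X-D/6-311+G(d,p), 39.6 kcal/mol at ωB97X-D/def2-TZVP and 39.1 kcal/mol at ωB97M-V/def2-TZVP.

Now the shifts against the level of the geometries, one at a time. From B3LYP-D3(BJ)/def2-SVP to PBE0-D3(BJ)/def2-SVP//B3LYP-D3(BJ)/def2-SVP the barrier, counted from the reactant at its lowest located minimum, falls by 1.4 kcal/mol; both barriers are in electronic energy in the gas phase.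

Next, from B3LYP-D3(BJ)/def2-SVP to ωB97X-D/6-311+G(d,p)//B3LYP-D3(BJ)/def2-SVP the barrier, counted from the reactant at its lowest located minimum, moves by 0.2 kcal/mol: the two values count as about the same; both barriers are in electronic energy in the gas phase.

Then, from B3LYP-D3(BJ)/def2-SVP to ωB97X-D/def2-TZVP//B3LYP-D3(BJ)/def2-SVP the barrier, counted from the reactant at its lowest located minimum, moves by 0.2 kcal/mol: the two values count as about the same; both barriers are in electronic energy in the gas phase.

Continuum solvent comes in last, starting with the two models of the nonpolar medium. At B3LYP-D3(BJ)/def2-SVP, in electronic energy, a conductor-like polarizable continuum model of toluene in place of the gas phase lowers the barrier, counted from the reactant at its lowest located minimum, by 1.3 kcal/mol.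

Beside it, at B3LYP-D3(BJ)/def2-SVP, in electronic energy, the SMD (solvation model based on density) continuum model of toluene in place of the gas phase lowers the barrier, counted from the reactant at its lowest located minimum, by 1.8 kcal/mol.

The other medium gets the same two treatments. At B3LYP-D3(BJ)/def2-SVP, in electronic energy, a conductor-like polarizable continuum model of acetonitrile in place of the gas phase lowers the barrier, counted from the reactant at its lowest located minimum, by 2.4 kcal/mol.

Beside that, at B3LYP-D3(BJ)/def2-SVP, in electronic energy, the SMD (solvation model based on density) continuum model of acetonitrile in place of the gas phase lowers the barrier, counted from the reactant at its lowest located minimum, by 3.0 kcal/mol.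

Finally, where the step leads. The path ends with a -21.1 kcal/mol reaction energy in electronic energy between the minima at the two ends of the path at ωB97M-V/def2-TZVP//B3LYP-D3(BJ)/def2-SVP in the gas phase.

The same two minima show a -25.1 kcal/mol reaction energy in electronic energy between the minima at the two ends of the path at B3LYP-D3(BJ)/def2-SVP in the gas phase.

The reactant and product show a -22.2 kcal/mol reaction energy in electronic energy between the reactant and the product, each at its lowest located minimum at ωB97M-V/def2-TZVP//B3LYP-D3(BJ)/def2-SVP in the gas phase.

The blind forecast of -17.0 kcal/mol for the reaction energy in electronic energy between the reactant and the product, each at its lowest located minimum at ωB97M-V/def2-TZVP//B3LYP-D3(BJ)/def2-SVP in the gas phase came out 5.2 kcal/mol too high.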